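The forecaster's first thought went to the drawing itself: `Fc1cc(F)cc(/[CH:3]=[CH:7]\[CH2:8][O:4][C:5]#[N:2])c1>>Fc1cc(F)cc([C@@H:3]([N:2]=[C:5]=[O:4])[CH:7]=[CH2:8])c1`. It reasoned that the nitrogen end of the cyanate would bond to the far alkene carbon while the oxygen would release the allylic carbon. As drawn, from left to right, this step is a [3,3]-sigmatropic rearrangement of an allylic cyanate or thiocyanate to an isocyanate or isothiocyanate.

Reading the left side for myself: C3 carries the difluorophenyl ring and is double-bonded to C7, C7 is joined to C8, C8 is the methylene that holds O4, and O4 is joined to C5, which is triple-bonded to N2. On the right, N2 sits on C3, the three atoms N2, C5 and O4 make the isocyanate group, and C7 is double-bonded to C8, now a methylene end. As drawn, N2-C3 forms and O4-C8 breaks. C5-O4 rises to a double bond, C8-C7 rises to a double bond, N2-C5 drops to a double bond and C7-C3 drops to a single bond.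

The forecaster pictured a cyclic transition state of six atoms. It reasoned that an isocyanate should be far more stable than a cyanate. The forecaster argued that this large release of energy would pull the transition state toward the reactant side. The saddle point should then be early, with O4-C8 stretched only in part and N2-C3 still long. The forecaster thought that the difluorophenyl ring would cost something by losing its conjugation with the alkene. It expected that ring to help at the saddle point by supporting the partial positive character at C3. The two fluorines should temper that support and keep the barrier from being smaller. It guessed one figure for the barrier and one length for each of the two bonds.

Now the calculation. For the energies, what follows is electronic energy at ωB97M-V/def2-TZVP on geometries from B3LYP-D3(BJ)/def2-SVP in the gas phase, with each barrier counted from the reactant at its lowest located minimum, wherever nothing else is named. Over the whole step there is a reaction energy of -25.5 kcal/mol between the reactant and the product, each at its lowest located minimum, in electronic energy at ωB97M-V/def2-TZVP//B3LYP-D3(BJ)/def2-SVP in the gas phase. Between the two ends stands a 19.7 kcal/mol barrier above the reactant at its lowest located minimum, in electronic energy at ωB97M-V/def2-TZVP//B3LYP-D3(BJ)/def2-SVP in the gas phase. The blind forecast of 22.0 kcal/mol for the barrier in electronic energy above the reactant at its lowest located minimum at ωB97M-V/def2-TZVP//B3LYP-D3(BJ)/def2-SVP in the gas phase came out 2.3 kcal/mol too high.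

The saddle point has a single imaginary frequency of 262i cm-1. Take the forming bond. The product has N2-C3 at 1.44 Å at the product end of the path, and the optimised saddle point has N2-C3 at 2.52 Å at the transition state. The forecast of 2.25 Å for N2-C3 came out 0.27 Å too short.

Now the breaking bond. The path opens with O4-C8 at 1.48 Å at the reactant end of the path, and the saddle point has O4-C8 at 2.04 Å at the transition state. The forecast of 1.95 Å for O4-C8 came out 0.09 Å too short, which counts as a hit. O4-C8 makes up 65% of the stretching of the two forming and breaking bonds in the imaginary mode, and N2-C3 makes up 35% of the stretching of the two forming and breaking bonds in the imaginary mode.

The charges are IAO charges and the bond orders are of Wiberg's kind, in the IAO basis, at B3LYP-D3(BJ)/def2-SVP. How far have the bonds come at the saddle point? In bond order the calculation has N2-C3 with a bond order of 0.15 at the transition state and O4-C8 with a bond order of 0.34. Elsewhere in the ring there is C5-O4 with a bond order of 1.51 and C8-C7 with a bond order of 1.42. The remaining ring bonds show N2-C5 with a bond order of 2.39 and C7-C3 with a bond order of 1.51. N2-C3 has covered 15% of the way to its product bond order, and O4-C8 has covered 60% of the way to its product bond order. On average the two forming and breaking bonds stand at 38% of their change in bond order. The blind forecast that the transition state would be early holds: the saddle point is early.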